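The forecaster could see the two drawn molecules, the drawn product, and which bonds change. It could see no energy, no distance and no charge. As a chemist who makes things and reads such results from the outside, I start from the same drawings.

To name the players: partner A is `C[Si](C)(C)[N:8]=[N+:4]=[N-:6]`, which bears N4, N6 and N8, and partner B is `[CH2:3]=[C:2](C)OC`, which bears C2 and C3. In partner A three nitrogen atoms stand in a row, with the trimethylsilyl group on N8, N4 in the middle and N6 at the open end. In partner B the double bond runs from C2, which carries a methyl and a methoxy group, to C3, a plain methylene end. The product `CO[C@@:2]1(C)[CH2:3][N:8]([Si](C)(C)C)[N:4]=[N:6]1` is a ring of five atoms. N8-C3 forms and N6-C2 forms, so the silylated nitrogen ends up next to the methylene carbon and the open end of the nitrogen chain next to the carbon with the methoxy group.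

The forecaster reasoned that the methoxy group pushes electron density toward C3 and leaves C2 as the carbon that best bears positive charge. It reasoned that this support for positive charge at C2, along with the two groups on that carbon, should delay the closing of N6-C2. The forecaster expected N6-C2 to be the longer contact at the transition state and N8-C3 to be the shorter one. Both new bonds were expected to stay long there. On the barrier, the forecaster argued that partner A would have to bend and partner B would have to pyramidalise, and that this should cost energy. It thought that the methoxy group would narrow the relevant orbital gap, and that the silyl group on N8 would add a small cost. From the usual range for such ring closures it guessed a value somewhat under that range. The forecaster pictured a distinctly exothermic ring closure, and it expected the transition state to be early.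

Now to the computed structure of the saddle point, where the reacting atoms make a ring of five. The contact at the methylene end comes with N8-C3 measuring 2.09 Å at the transition state, against N8-C3 measuring 1.46 Å at the product end of the path. For this distance, the blind forecast of 2.20 Å for N8-C3 at the transition state came out 0.11 Å too long, which counts as a hit. At the carbon that bears the methoxy group the optimised structure has N6-C2 measuring 2.13 Å, and the finished bond has N6-C2 measuring 1.49 Å at the product end of the path. The blind forecast of 2.45 Å for N6-C2 at the transition state came out 0.32 Å too long. Setting the two contacts side by side, N6-C2 at the transition state, 2.13 Å, is longer than N8-C3, 2.09 Å.

Distances are one way of asking how much bonding is there; bond orders are another. A word on definitions: the charges are IAO charges and the bond orders are of Wiberg's kind, in the IAO basis, at B3LYP-D3(BJ)/def2-SVP. By that count, the bond order of N8-C3 at the transition state, 0.39, and that of N6-C2, 0.35, are about the same. As for the course of the path, along the path N8-C3 and N6-C2 change together, and along the path the bonds change in one stage. The old multiple bonds can be read in the same way: the alkene shows a C3-C2 bond order of 1.43 at the transition state, and the nitrogen chain shows an N8-N4 bond order of 1.43 and an N4-N6 bond order of 2.04. Electrons also move between the two molecules, and in the calculation partner A has taken up 0.10 e of charge at the transition state. The frontier orbitals go with that direction, because the gap from the HOMO of partner A to the LUMO of partner B at B3LYP-D3(BJ)/def2-SVP, 8.1 eV, is larger than the gap from the HOMO of partner B to the LUMO of partner A at B3LYP-D3(BJ)/def2-SVP, 6.1 eV.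

The next question is where on the road from reactants to product the saddle point lies. Measured against the product, on average the two forming bonds stand at 38% of their change in bond order at the transition state. On the position of the saddle point, the blind forecast that the transition state would be early holds: the saddle point is early.

What remains is the energy, and the convention comes before any value: the level is ωB97M-V/def2-TZVP//B3LYP-D3(BJ)/def2-SVP in the gas phase and the energies are given in electronic energy, unless something else is named; a barrier is counted from the separated molecules. The ring closure as a whole comes with a reaction energy of -21.5 kcal/mol in electronic energy between the separate, relaxed molecules of the two sides at ωB97M-V/def2-TZVP//B3LYP-D3(BJ)/def2-SVP in the gas phase. To get there, the two molecules have to pass a barrier of 29.6 kcal/mol in electronic energy above the separated molecules at ωB97M-V/def2-TZVP//B3LYP-D3(BJ)/def2-SVP in the gas phase. Regarding that height, the blind forecast of 18.5 kcal/mol for the barrier in electronic energy above the separated molecules at ωB97M-V/def2-TZVP//B3LYP-D3(BJ)/def2-SVP in the gas phase came out 11.1 kcal/mol too low.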